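Start with what the forecaster could see: the structures, the bonds that change, the level, the medium and the question asked. It could see no number from the calculation. You get the same view now.

Here is the reaction as drawn: `C1[O:2][CH:3]1[OH:1].[H]/N=[CH:6]\[CH2:7]C>>[H]/N=[CH:6]\[O:2]C[CH:3]=[O:1].C[CH3:7]`. Partner A is `[OH:1][CH:3]1C[O:2]1`, which bears O1, O2, C3 and H1, and partner B is `[H]/N=[CH:6]\[CH2:7]C`, which bears C6 and C7.

What do you see in partner A? A three-membered ring of C3, O2 and one unlabelled carbon, with the hydroxyl group of O1 and H1 standing on C3. And in partner B? A carbon-nitrogen double bond at C6, with an ethyl group joined to C6 through C7.

Now follow the labels across the arrow. H1 leaves O1 and ends on C7, so H1-C7 forms and O1-H1 breaks. O2 leaves C3 and ends on C6, so O2-C6 forms and C3-O2 breaks. C7-C6 breaks as well, and the ethyl fragment departs with H1 as the other product. C3-O1 rises to a double bond. That makes two bonds that form and three that break. Read the atoms in a circle, H1, C7, C6, O2, C3, O1, and you have the ring of six atoms that the reacting atoms make at the transition state.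

What does the forecaster make of this view? The forecaster reasoned that the core event would be heterolytic cleavage of C7-C6, a carbon-carbon bond to an unactivated primary alkyl carbon. It thought that the proton would arrive at a carbon with no capacity to hold negative charge beforehand. The forecaster assumed that proton transfer from oxygen to carbon would be intrinsically slow. It thought that the carbonyl growing at C3 could stabilise charge in the product, but it judged that nothing in the structures would offset the developing charges well enough. The forecaster concluded that the barrier would be hard to pass. Where would the saddle point lie? The forecaster expected it to lie late because the carbon-carbon cleavage and the protonation of carbon would be the hard events. It reasoned that C7-C6 would already be stretched beyond bonding there, and that O1-H1 would be elongated with the proton on its way to C7.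

Now the calculation, and first the energy. Energies are given in electronic energy at ωB97M-V/def2-TZVP//B3LYP-D3(BJ)/def2-SVP in the gas phase, unless something else is named, and a barrier is counted from the complex of the two partners. How do the two ends of the path compare? The calculation arrives at a reaction energy in electronic energy between the minima at the two ends of the path at ωB97M-V/def2-TZVP//B3LYP-D3(BJ)/def2-SVP in the gas phase that comes to -14.7 kcal/mol. How high is the pass between them? The step has to cross a barrier in electronic energy above the complex of the two partners at ωB97M-V/def2-TZVP//B3LYP-D3(BJ)/def2-SVP in the gas phase that comes to 94.5 kcal/mol. The blind forecast of 62.0 kcal/mol for the barrier in electronic energy above the complex of the two partners at ωB97M-V/def2-TZVP//B3LYP-D3(BJ)/def2-SVP in the gas phase came out 32.5 kcal/mol too low.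

Now the geometry. What happens to the proton's old bond? The optimised structure has O1-H1 measuring 0.97 Å at the reactant end of the path and then O1-H1 measuring 1.34 Å at the transition state. The forecast of 1.35 Å for O1-H1 came out 0.01 Å too long, which counts as a hit. And the carbon-carbon bond that lets the ethyl fragment go? The path runs from C7-C6 measuring 1.51 Å at the reactant end of the path to C7-C6 measuring 2.16 Å at the transition state. The forecast of 2.15 Å for C7-C6 came out 0.01 Å too short, which counts as a hit.

What of the other three? In the ring, the path has C3-O2 measuring 1.41 Å at the reactant end of the path and then C3-O2 measuring 1.64 Å at the transition state. The two new bonds stand at H1-C7 measuring 1.30 Å and O2-C6 measuring 2.05 Å. They end at H1-C7 measuring 1.10 Å at the product end of the path and O2-C6 measuring 1.36 Å.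

Now bond orders, which let you count progress. The bond orders are of Wiberg's kind, in the IAO basis and the charges are IAO charges, at B3LYP-D3(BJ)/def2-SVP. Compare the bonds in pairs: the bond order of H1-C7 at the transition state, 0.49, is larger than that of O2-C6, 0.28, and the bond order of C3-O2 at the transition state, 0.63, is larger than that of C7-C6, 0.35. And the sequence? Along the path the bonds change in one stage, and along the path O1-H1 changes before O2-C6. You can add that along the path C7-C6 changes before O2-C6.

How far has each bond travelled? O1-H1 has covered 64% of the way to its product bond order at the transition state, and C7-C6 has covered 66% of the way to its product bond order. H1-C7 has covered 51% of the way to its product bond order, and O2-C6 has covered 27% of the way to its product bond order. For the ring bond, C3-O2 has covered 33% of the way to its product bond order. The several forming and breaking bonds have made 48% of their change in bond order on average, with a synchronicity of 0.81 at the transition state. As for where the saddle point sits, the blind forecast that the transition state would be late does not hold: the saddle point is central.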